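In the reaction `c1ccc(C[C:6]#[CH:9])nc1.C[S:3][OH:5]>>C[S@@:3]([C:6](Cc1ccccn1)=[CH2:9])=[O:5]`, the alkyne `[CH:9]#[C:6]Cc1ccccn1` carries one hydrogen on its terminal carbon C9, and its inner carbon C6 is joined to a methylene group that leads to the pyridine ring, at the ring carbon next to the nitrogen. The second reactant, `C[S:3][OH:5]`, has a methyl group and a hydroxyl group on sulfur S3, and O5 of that hydroxyl group bears H5. The step drawn here, read from left to right, is a syn addition of a sulfenic acid to an alkyne over five centres, giving the vinyl sulfoxide. The five centres are S3, O5, H5, C9 and C6. Three drawn bonds change: O5-H5 breaks, while C9-H5 and C6-S3 form. The C9-C6 bond, triple in the alkyne, is drawn double on the right-hand side, as is the S3-O5 bond, single in the sulfenic acid. In the product `[CH2:9]=[C:6](Cc1ccccn1)[S@:3](C)=[O:5]`, C6 bears S3 as a new substituent, and C9 is a methylene end with two hydrogens, the former H5 being one of them. O5 on S3 now bears no hydrogen. Gas phase, electronic energies, barriers from the separated molecules; the geometries come from B3LYP-D3(BJ)/def2-SVP. The barrier of this step: 12.3 kcal/mol at M06-2X/def2-TZVP; 11.8 kcal/mol at ωB97M-V/def2-TZVP; the move, -0.5 kcal/mol. In its class 338 steps are computed alike, median move -0.6 kcal/mol; between -1.1 kcal/mol and -0.3 kcal/mol fall eight of ten moves: this step lies inside that span. The class's median added to the barrier at M06-2X/def2-TZVP estimates the barrier at ωB97M-V/def2-TZVP for a next step computed alike, 0.5 kcal/mol being the allowance: in eight of ten cases or more a counted step stayed within the allowance. Left as it stands, this step's 12.3 kcal/mol at M06-2X/def2-TZVP lies 0.5 kcal/mol from its barrier at ωB97M-V/def2-TZVP; counting the median in, the sum is 11.7 kcal/mol, the distance 0.1 kcal/mol: within the allowance. This step belongs to the 338 steps counted.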